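Which bonds change in the step `c1coc([C:4]2=[CH:1][CH2:5]O[CH2:9]2)c1>>c1coc(-[c:4]2[cH:1][cH:5]o[cH:9]2)c1.[H][H]`, and at which atoms? The step drawn here, read from left to right, is a loss of dihydrogen from a five-membered ring (a 1,4-elimination across the ring).

The reactant `[CH:1]1=[C:4](c2ccco2)[CH2:9]O[CH2:5]1` carries a furan ring as its one substituent. That substituent sits on C4 and is joined there through the furan carbon next to the furan oxygen. C4 belongs to a second five-membered ring, a dihydrofuran, built from C4, C1, C5, C9 and one oxygen atom. C4 and C1 are joined by the double bond of this ring, and C1 bears a single hydrogen. C5 stands next to C1, C9 stands next to C4, and both are bonded to the ring oxygen, which lies between them. C5 and C9 each bear two hydrogens: H5 is one of the pair on C5, and H9 is one of the pair on C9.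

The C5-H5 bond breaks and the H9-C9 bond breaks. The H9-H5 bond forms, and the two hydrogens make up the dihydrogen molecule `[H][H]`. Within the ring, C9-C4 rises to a double bond, C1-C5 rises to a double bond, and C4-C1 drops to a single bond. The ring oxygen keeps its bonds to C5 and C9. The other product, `c1coc(-[c:4]2[cH:1][cH:5]o[cH:9]2)c1`, holds a new furan ring in place of the dihydrofuran, with two ring double bonds; C1, C5 and C9 now bear one hydrogen each, and C4 bears the original furan ring.

Both barriers count from the reactant at its lowest located minimum, at B3LYP-D3(BJ)/def2-SVP in the gas phase, with geometries and harmonic frequencies of that level; in this class one molecule passes through the saddle point. The energy that vibrations keep at absolute zero, the zero-point energy, differs between starting point and saddle point: that difference is added. 52.2 kcal/mol in electronic energy, 47.6 kcal/mol with zero-point energy: a correction of -4.6 kcal/mol. 159 reactions of the class are counted: their median correction is -4.6 kcal/mol, and four of five run from -5.1 kcal/mol to -4.5 kcal/mol. Taking 4.6 kcal/mol off the electronic barrier of each of these reactions gave the one with zero-point energy to within 0.5 kcal/mol in at least four cases in five: the margin to keep. Here: 47.6 kcal/mol with the median correction, 47.6 kcal/mol by the calculation: 0.0 kcal/mol apart, inside the margin.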